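`C[C:1](=[CH2:7])[C:3](F)=[CH2:4].[CH2:6]=[O:5]>>C[C:1]1=[C:3](F)[CH2:4][CH2:6][O:5][CH2:7]1`

`C[C:1](=[CH2:7])[C:3](Cl)=[CH2:4].[CH2:6]=[O:5]>>C[C:1]1=[C:3](Cl)[CH2:4][CH2:6][O:5][CH2:7]1`

One class holds both reactions shown: taken from left to right as drawn, either one is a hetero-Diels-Alder reaction of a diene with a heterodienophile.

The one change between the two structures is the group on C3: fluorine in the fluoro member, chlorine in the chloro member. The left-hand side of each reaction holds two separate molecules: a diene with the double bonds C4-C3 and C1-C7, linked through the single bond C3-C1, and formaldehyde with its double bond C6-O5. The right-hand side holds one molecule with a six-membered ring. That ring runs through C1, C3, C4, C6, O5 and C7. Two bonds form in both reactions, C4-C6 and C7-O5. C4-C3, C1-C7 and C6-O5 each drop to a single bond, and C3-C1 rises to a double bond. The changed group sits on C3 on both sides: on an atom whose bonds change, and on the right-hand side on a ring atom of the double bond C3-C1, next to C4, which carries the new bond C4-C6.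

The four reaction energies are electronic energies, computed for the gas phase; one definition serves both members: right-hand side less left-hand side, taken between the separate, relaxed molecules of the two sides; two reaction energies within 1.0 kcal/mol of each other are too close to call; otherwise the more negative one is named as the lower; the four numbers rest on the structures optimised at B3LYP-D3(BJ)/def2-SVP. At B3LYP-D3(BJ)/def2-SVP the reaction energy of the fluoro member is -32.6 kcal/mol and that of the chloro member -34.9 kcal/mol; the two differ by 2.3 kcal/mol, with the chloro member the lower. The reaction energies at B3LYP-D3(BJ)/def2-TZVP are -26.3 kcal/mol (the fluoro member) and -28.5 kcal/mol (the chloro member); the two differ by 2.2 kcal/mol, with the chloro member the lower. The difference, the chloro member's reaction energy less the fluoro member's, is itself a reaction energy: that of a formal exchange, the chloro member's reaction run forwards and the fluoro member's run backwards. Between B3LYP-D3(BJ)/def2-SVP and B3LYP-D3(BJ)/def2-TZVP the shifts in reaction energy are +6.3 kcal/mol for the fluoro member, +6.4 kcal/mol for the chloro member; the difference reads -2.3 kcal/mol at B3LYP-D3(BJ)/def2-SVP and -2.2 kcal/mol at B3LYP-D3(BJ)/def2-TZVP and so changes by 0.1 kcal/mol. For this class the count runs over 527 pairs, which draw on 530 reactions: the median sizes are 6.7 kcal/mol for the shift of a reaction energy and 0.4 kcal/mol for the change of a difference; in eight pairs out of ten the change stays at 1.0 kcal/mol or less; for the 381 pairs that can be ranked at B3LYP-D3(BJ)/def2-SVP, the ranking at B3LYP-D3(BJ)/def2-TZVP is the same in 360, reversed in 2 and too close to call in 19; this pair was itself counted. For a pair of the class that was not counted, take the difference at B3LYP-D3(BJ)/def2-TZVP to be its value at B3LYP-D3(BJ)/def2-SVP: within 1.0 kcal/mol of that value eight times out of ten; in 360 of the 381 ranked pairs the lower member stays the same; for a single reaction energy the median shift is 6.7 kcal/mol, two times the difference's 0.4 kcal/mol or more; what is measured is the change of level, not the error of either level. This pair's own difference changes by 0.1 kcal/mol between the two settings, within the rule's 1.0 kcal/mol; the chloro member stays the lower member, at B3LYP-D3(BJ)/def2-SVP and at B3LYP-D3(BJ)/def2-TZVP.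

How often such an estimate holds was counted on some computed cases of the class; for further cases it may hold less often.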